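In the reaction `c1(cc(OC)c2c(c1)C[N:9](CO2)Cc1ccco1)CC=C.C[CH2:6][Br:5]>>C=CCc1cc2c(c(OC)c1)OC[N@@+:9](Cc1ccco1)([CH2:6]C)C2.[Br-:5]`, N9 of the substrate carries three carbon groups: a furylmethyl group, a methylene group joined to the ring oxygen and a methylene group joined to a benzene ring. Those two methylene groups belong to a six-membered ring, fused to a benzene ring that also bears a methoxy group and an allyl group. In the bromoethane, C6 carries Br5 and a methyl group. Between the two sides of the equation, N9-C6 forms and C6-Br5 breaks. In the product N9 bears four carbon groups and a positive formal charge, and Br5 stands apart as bromide. What happens here is a displacement of halide from an alkyl halide by a tertiary amine.

How high is the saddle point between these two sides? Is its height one number or several? Does that height depend on the kind of energy, and on where the count begins?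

In what follows, the measure is gas-phase electronic energy, from the separated molecules, if nothing else is said. Both geometries and energies were taken from a neural network potential, OrbMol v2. The calculation gives the step a barrier of 28.4 kcal/mol, in electronic energy, above the separated molecules. One initial conformer lies behind the barrier.

What does the kind of energy do to this number? The next kind on hand is free energy, with its low modes treated after Grimme. That treatment places each vibration between an oscillator and a free rotor, the softer the vibration the closer to the rotor. On the scale of free energy (298 K and 1 atm, Grimme's treatment of low modes), the barrier counted from the separated molecules stands 13.5 kcal/mol higher than in electronic energy. For the same saddle point, the computed figure is a barrier of 41.9 kcal/mol, in free energy, above the separate molecules.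

From where is the barrier counted when two partners meet? Two zeros are on hand for this step. Counting from the complex of the two partners instead of the separate molecules adds 3.1 kcal/mol to the electronic barrier. On the second zero this step has a barrier of 31.5 kcal/mol, in electronic energy, above the complex of the two partners. Free energy on that same zero comes to a barrier of 33.3 kcal/mol, in free energy, above the complex of both partners. The potential approximates ωB97M-V with def2-TZVPD.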